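`CC(C)(C)[CH:4]=[N+:1]=[N-:5].CC(=O)[C:6]#[CH:8]`

Before any number is quoted, it helps to see which atoms are involved. The bonds change within a ring of five reacting atoms: C4, N1 and N5 from `CC(C)(C)[CH:4]=[N+:1]=[N-:5]`, and C6 and C8 from `CC(=O)[C:6]#[CH:8]`. C4 carries the tert-butyl group and one hydrogen; N5 is the terminal nitrogen with the formal negative charge, and N1 between them has the positive one. In the alkyne, C6 bears the acetyl group and C8 is the end with a hydrogen. Two bonds form: C4-C8 is a new bond, and N5-C6 is a new bond. C4-N1 drops to a single bond, and C6-C8 drops from a triple to a double bond. The ring closes to `CC(=O)[C:6]1=[CH:8][C@@H:4](C(C)(C)C)[N:1]=[N:5]1`, a five-membered ring as drawn, with the acetyl group still on C6 and the tert-butyl group still on C4.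

How high is the saddle point of this step? The question is incomplete until one has said what kind of energy is meant, what it is counted from, and by which method. A convention has to come ahead of any value: unless something else is named, an energy here is an electronic energy at ωB97M-V/def2-TZVP on geometries from B3LYP-D3(BJ)/def2-SVP in the gas phase, and a barrier is counted from the separated molecules.

With that settled, the climb comes out as a barrier in electronic energy above the separated molecules at ωB97M-V/def2-TZVP//B3LYP-D3(BJ)/def2-SVP in the gas phase that comes to 7.4 kcal/mol.

Is that the only value this saddle point can carry? The geometries can be kept and the energy taken again by other methods. Set side by side, the barrier in electronic energy above the separated molecules in the gas phase, always with the saddle point and the minima on both sides as optimised at B3LYP-D3(BJ)/def2-SVP, comes to 3.3 kcal/mol at B3LYP-D3(BJ)/def2-SVP, 6.6 kcal/mol at M06-2X/6-311+G(d,p), 8.6 kcal/mol at ωB97X-D/def2-TZVP and 7.4 kcal/mol at ωB97M-V/def2-TZVP.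

How large is each step away from the method that supplied the geometries? For one of them, going from B3LYP-D3(BJ)/def2-SVP to M06-2X/6-311+G(d,p)//B3LYP-D3(BJ)/def2-SVP, in electronic energy in the gas phase, raises the barrier, counted from the separated molecules, by 3.3 kcal/mol. For another, going from B3LYP-D3(BJ)/def2-SVP to ωB97X-D/def2-TZVP//B3LYP-D3(BJ)/def2-SVP, in electronic energy in the gas phase, raises the barrier, counted from the separated molecules, by 5.3 kcal/mol.

What does a surrounding medium do to the same number? Two media were treated, each by two continuum models. In the calculation, going from the gas phase to a conductor-like polarizable continuum model of toluene at B3LYP-D3(BJ)/def2-SVP, in electronic energy, moves the barrier, counted from the separated molecules, by 0.4 kcal/mol, which counts as about the same. With the other model of that medium, going from the gas phase to the SMD (solvation model based on density) continuum model of toluene at B3LYP-D3(BJ)/def2-SVP, in electronic energy, moves the barrier, counted from the separated molecules, by 0.4 kcal/mol, which counts as about the same. Turning to the second medium, going from the gas phase to a conductor-like polarizable continuum model of acetonitrile at B3LYP-D3(BJ)/def2-SVP, in electronic energy, moves the barrier, counted from the separated molecules, by 0.9 kcal/mol, which counts as about the same. Finally, going from the gas phase to the SMD (solvation model based on density) continuum model of acetonitrile at B3LYP-D3(BJ)/def2-SVP, in electronic energy, lowers the barrier, counted from the separated molecules, by 1.2 kcal/mol.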